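`COC(=O)[C:2](C)=[N+:3]=[N-:4].Cl[C:7]#[CH:9]`

Which bonds among C2, N3, N4, C7 and C9 have to be made, and which have to give way, in `COC(=O)[C:2](C)=[N+:3]=[N-:4].Cl[C:7]#[CH:9]>>COC(=O)[C@:2]1(C)[N:3]=[N:4][C:7](Cl)=[CH:9]1`? The step drawn here, read from left to right, is a 1,3-dipolar cycloaddition of a diazo compound to an alkyne.

Two bonds form. C2-C9 joins the carbon of the diazo compound to one carbon of the alkyne, and N4-C7 joins the terminal nitrogen to the other carbon of the alkyne. No bond breaks outright. C2-N3 drops to a single bond. The triple bond between C7 and C9 stands as a double bond in the product. N3-N4 is drawn as a double bond on both sides of the arrow.

What does each partner bring to these bonds? The diazo compound `COC(=O)[C:2](C)=[N+:3]=[N-:4]` offers a chain of three atoms, C2, N3 and N4, with a formal positive charge on N3 and a formal negative charge on N4. The alkyne `[CH:9]#[C:7]Cl` offers two carbons, C7 and C9, joined by the triple bond. The two new bonds reach the two ends of the chain, C2 and N4.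

What sits on the reacting atoms? C2 carries a methyl group and a methyl ester group, whose carbonyl carbon is bonded directly to C2. C7 carries a chlorine atom, and C9 carries a hydrogen atom. N3 and N4 carry no substituent at all.

Which end of the alkyne goes to which end of the chain? As drawn, the chlorine-bearing C7 is bonded to N4, and the hydrogen-bearing C9 is bonded to C2.

What comes out? The product `COC(=O)[C@@:2]1(C)[CH:9]=[C:7](Cl)[N:4]=[N:3]1` holds a ring of five atoms, running C2, N3, N4, C7, C9 and back to C2. Inside that ring, N3 and N4 are doubly bonded, and so are C7 and C9. C2 now has four different neighbours: the methyl group, the ester group, N3 and C9. It is drawn as a stereocentre with one configuration. The chlorine atom stays on C7, and the ester and methyl groups both stay on C2.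

How far have C2-C9 and N4-C7 come at the saddle point of this step, and where does that place the step among others of its class?

At B3LYP-D3(BJ)/def2-SVP in the gas phase: electronic energies, counted from the complex of the two partners; a bond's progress is the share made of its change in Wiberg bond order between the path's two ends. 19.7 kcal/mol up to the saddle point, -44.6 kcal/mol from end to end of the path. At the saddle point C2-C9 measures 2.24 Å (bond order 0.29) and N4-C7 measures 2.29 Å (bond order 0.25). 26%: so far, on the mean, the two forming bonds have come at the saddle point; over 233 steps of the class, computed alike, the median is 27%, and the middle eight tenths run from 23% to 30%: this step lies inside that span. Of these steps the half with a reaction energy of -44.0 kcal/mol or under has its saddle points at a median of 25%, the other half at 28%: in this class the bonds have come less far at the saddle points of the more downhill steps; this step is of the more downhill half. Its class beside two others computed alike, in the order of their median reaction energies; each gives that median and the median of how far the bonds have come at the saddle points: this step's own class, 233 steps: -44.0 kcal/mol, 27%; 43 steps of the kind a retro-Diels-Alder loss of an alkene from a bicyclooctadiene to an arene: -10.3 kcal/mol, 50%; 210 steps of the kind an electrocyclic ring opening of a cyclobutene: -9.5 kcal/mol, 45%. In this step's class the bonds have come within 4 points of the class's median in eight of ten or more of the steps: so much to allow for on a next step of the class; less far the more downhill that next step is.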